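`N#CC[N:3]=[N+:5]=[N-:1].C/[CH:2]=[CH:7]/C>>C[C@H:2]1[N:3](CC#N)[N:5]=[N:1][C@@H:7]1C`

`N#CC[N:3]=[N+:5]=[N-:1].C/[CH:7]=[CH:2]/C#N>>C[C@H:7]1[N:1]=[N:5][N:3](CC#N)[C@@H:2]1C#N`

The two reactions shown share their class: either one, taken from left to right as drawn, is a 1,3-dipolar cycloaddition of an azide to an alkene.

One group separates the two structures: C2 carries a methyl group in the methyl member and a cyano group in the cyano member. The left-hand side of each reaction holds two molecules. One is an azide, the chain N3, N5, N1, with a cyanomethyl group on N3. The other is an alkene with the double bond C2-C7, and C7 carries a methyl group. The right-hand side of each reaction holds one molecule, a five-membered ring of C2, N3, N5, N1 and C7. Two bonds are new on that side: N3-C2 joins the substituted nitrogen of the azide to C2, and N1-C7 joins the terminal nitrogen to C7. Neither reaction as drawn loses a bond outright: C2-C7 drops to a single bond, and N3-N5 drops to a single bond. The changed group stands on C2 on both sides, directly on an atom whose bonds change. On the left-hand side C2 is a carbon of the double bond. On the right-hand side C2 is a ring carbon bonded to N3 and C7.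

In the solvent model no structure is relaxed again: reactants and products stand as optimised in the gas phase; the reaction energies compared are electronic ones, from the single level B3LYP-D3(BJ)/def2-SVP; a reaction energy is, for both members, the difference between the separate, relaxed molecules of the two sides, left-hand side subtracted from right-hand side; which member has the lower, that is the more negative, reaction energy is said only for differences above 1.0 kcal/mol.

For the reaction energy in the gas phase the calculation returns -32.5 kcal/mol for the methyl member and -24.6 kcal/mol for the cyano member; the methyl member's reaction energy is the lower of the two, by 7.9 kcal/mol.

The methyl member has a reaction energy of -33.9 kcal/mol in a conductor-like polarizable continuum model of acetonitrile, the cyano member one of -23.7 kcal/mol: the methyl member is lower in reaction energy by 10.2 kcal/mol.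

The difference, the cyano member's reaction energy less the methyl member's, is what a formal exchange would cost or give: the cyano member's reaction forwards together with the methyl member's backwards.

From the gas phase to the conductor-like model of acetonitrile, -1.4 kcal/mol is the shift of the methyl member's reaction energy and +0.9 kcal/mol that of the cyano member's; that takes the difference from +7.9 kcal/mol to +10.2 kcal/mol: a change of 2.3 kcal/mol.

For 837 counted pairs from 758 reactions of the class, a reaction energy shifts by 1.0 kcal/mol in the median, a difference by 0.5 kcal/mol (sizes only); eight in ten differences change by 1.3 kcal/mol at most; a lower member is named in the gas phase in 574 pairs; in the conductor-like model of acetonitrile that member stays lower in 505, gives way in 8, and the call is too close in 61; the pairs counted for the class include this pair.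

Given a further pair from this class, estimate the difference in the conductor-like model of acetonitrile by the one in the gas phase; eight times out of ten the two lie within 1.3 kcal/mol; of the 574 ranked pairs the ranking survives in 505; single reaction energies are shifted at least twice as much, 1.0 kcal/mol against 0.5 kcal/mol in the median; agreement between the two settings is counted; the accuracy of the continuum model is a separate matter.

This pair's own difference changes by 2.3 kcal/mol between the two settings, outside the rule's 1.3 kcal/mol; and the methyl member keeps the lower reaction energy from the gas phase to the conductor-like model of acetonitrile.

How often such an estimate holds was counted on some computed cases of the class; for further cases it may hold less often.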